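`N#C[C:2]#[N+:7][O-:1].CC[C:5](C(=O)OC)=[CH2:3]`

Two bonds have to be made: C2-C5 forms and O1-C3 forms. None has to be broken outright. The partners are `N#C[C:2]#[N+:7][O-:1]` and `CC[C:5](C(=O)OC)=[CH2:3]`. In the former, C2 carries a cyano group and is drawn with a triple bond to N7, which bears a formal positive charge, while O1 on N7 bears the formal negative charge. In the latter, C5 holds an ethyl group and a methyl ester group, and C3 is the unsubstituted methylene end of the alkene. As drawn, C2-N7 drops to a double bond, and C5-C3 drops to a single bond. The product `CC[C@:5]1(C(=O)OC)[C:2](C#N)=[N:7][O:1][CH2:3]1` is a five-membered heterocycle in which the carbon bearing the cyano group is joined to the quaternary carbon, and the oxygen is joined to the methylene carbon.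

At the saddle point the reacting atoms O1, N7, C2, C5 and C3 form a ring of five atoms, with the ester carbonyl group s-cis to the reacting C5-C3 double bond. This saddle point and the minima on both sides of it were optimised at B3LYP-D3(BJ)/def2-SVP in the gas phase; every other level named below is a single point on those geometries. What is open is a matter of numbers. How high is the barrier of this step? By how much does the answer differ when the energies are evaluated at another level? To fix the convention: unless something else is named, an energy here is an electronic energy at B3LYP-D3(BJ)/def2-SVP in the gas phase, and a barrier is counted from the separated molecules.

The shifts are taken before the barriers themselves, in the order of the levels' names. For the saddle point described above, going from B3LYP-D3(BJ)/def2-SVP to M06-2X/6-311+G(d,p)//B3LYP-D3(BJ)/def2-SVP, in electronic energy in the gas phase, raises the barrier, counted from the separated molecules, by 5.0 kcal/mol. For the remaining level, going from B3LYP-D3(BJ)/def2-SVP to ωB97M-V/def2-TZVP//B3LYP-D3(BJ)/def2-SVP, in electronic energy in the gas phase, raises the barrier, counted from the separated molecules, by 3.6 kcal/mol.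

With the shifts stated, the absolute values can be set side by side in the same order: the barrier in electronic energy above the separated molecules in the gas phase, always with the saddle point and the minima on both sides as optimised at B3LYP-D3(BJ)/def2-SVP, comes to 8.7 kcal/mol at B3LYP-D3(BJ)/def2-SVP, 13.7 kcal/mol at M06-2X/6-311+G(d,p) and 12.3 kcal/mol at ωB97M-V/def2-TZVP.

The other quantity that depends on the level is the energy of the ring product relative to the two starting molecules. How does it come out at each level? At the geometry's own level the step has a reaction energy in electronic energy between the separate, relaxed molecules of the two sides at B3LYP-D3(BJ)/def2-SVP in the gas phase that comes to -39.7 kcal/mol. The next evaluation yields a reaction energy in electronic energy between the separate, relaxed molecules of the two sides at M06-2X/6-311+G(d,p)//B3LYP-D3(BJ)/def2-SVP in the gas phase that comes to -48.1 kcal/mol. The remaining evaluation yields a reaction energy in electronic energy between the separate, relaxed molecules of the two sides at ωB97M-V/def2-TZVP//B3LYP-D3(BJ)/def2-SVP in the gas phase that comes to -49.7 kcal/mol.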